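`C[C:7](=[CH2:5])[C:2](F)=[CH2:8].CC(=O)OC[CH:1]=[O:3]`

What does exchanging the acetoxymethyl group on C1 of the aldehyde for a difluoromethyl group do to this cycloaddition?

The acetoxymethyl member is drawn as `C[C:7](=[CH2:5])[C:2](F)=[CH2:8].CC(=O)OC[CH:1]=[O:3]>>CC(=O)OC[C@H:1]1[CH2:8][C:2](F)=[C:7](C)[CH2:5][O:3]1`. The diene `C[C:7](=[CH2:5])[C:2](F)=[CH2:8]` bears fluorine on C2 and a methyl group on C7, and its two end carbons are C8 and C5. The aldehyde `CC(=O)OC[CH:1]=[O:3]` has its carbonyl between C1 and O3, and the difluoromethyl member replaces it with `FC(F)[CH:1]=[O:3]`, keeping the same diene. C8-C1 and C5-O3 form and close a six-membered ring, C1-O3 drops to a single bond, C2-C7 rises to a double bond, and C8-C2 and C7-C5 drop to single bonds. The group that changes sits directly on C1, an atom that gains a bond. In one member C1 bears a carbon with two fluorines; in the other it bears a methylene group linked to the ester oxygen.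

The forecaster reasoned that an electron-poor carbonyl would suit this diene. The forecaster argued that a difluoromethyl group right on C1 would pull electron density strongly and make C1 more electrophilic. An acetoxymethyl group was thought to withdraw too, but its methylene spacer should weaken that pull. The forecaster concluded that the difluoromethyl member would have the lower barrier, and that an electronic margin would separate the two members.

Unless something else is named, barriers are counted from the separated molecules and given in electronic energy, in the gas phase, at ωB97M-V/def2-TZVP//B3LYP-D3(BJ)/def2-SVP. Each member's transition state is the exo one; the endo paths are not compared here. The blind forecast that the difluoromethyl member would have the lower barrier holds: the barrier in electronic energy above the separated molecules at ωB97M-V/def2-TZVP//B3LYP-D3(BJ)/def2-SVP in the gas phase for the acetoxymethyl member, 23.9 kcal/mol, is higher than that for the difluoromethyl member, 18.8 kcal/mol. The size of the gap comes next: the blind forecast of 2.5 kcal/mol for the gap by which the difluoromethyl member would lie below the other, both barriers taken in electronic energy above the separated molecules at ωB97M-V/def2-TZVP//B3LYP-D3(BJ)/def2-SVP in the gas phase, came out 2.6 kcal/mol too small. Between the two members, the barrier in electronic energy above the separated molecules at ωB97M-V/def2-TZVP//B3LYP-D3(BJ)/def2-SVP in the gas phase of the acetoxymethyl member lies 5.1 kcal/mol above that of the difluoromethyl member.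

The transition states come now. By bond order is meant the Wiberg bond order in the IAO basis, at B3LYP-D3(BJ)/def2-SVP. The bond to ask about is C8-C1, the one on the carbon that bears the changed group. C8-C1 at the transition state of the acetoxymethyl member, 1.98 Å, is shorter than that bond at the transition state of the difluoromethyl member, 2.03 Å. The oxygen end of the carbonyl comes next, and with it the pair of forming bonds: the calculation has lengths of 2.03 Å for C8-C1 and 2.12 Å for C5-O3 at the transition state of the difluoromethyl member, beside lengths of 1.98 Å for C8-C1 and 2.11 Å for C5-O3 at the transition state of the acetoxymethyl member. The two members are about the same in the C5-O3 distance, the share of its change in bond order that C8-C1 has made and the share of its change in bond order that C5-O3 has made, all at the transition state. At the transition state of the difluoromethyl member, C8-C1 is further along than C5-O3, and C8-C1 is further along than C5-O3 at the transition state of the acetoxymethyl member.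

At the end of the step, the reaction energy in electronic energy between the separate, relaxed molecules of the two sides at ωB97M-V/def2-TZVP//B3LYP-D3(BJ)/def2-SVP in the gas phase for the acetoxymethyl member, -28.5 kcal/mol, is higher than that for the difluoromethyl member, -34.1 kcal/mol. A second pair of barriers closes the comparison: the barrier in electronic energy above the separated molecules at B3LYP-D3(BJ)/def2-SVP in the gas phase for the difluoromethyl member, 11.9 kcal/mol, is lower than that for the acetoxymethyl member, 16.7 kcal/mol.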